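`CC(=O)/[CH:1]=[N+:8](\C)[CH2-:2].C[Se][CH:3]=[CH2:9]>>C[Se][C@H:3]1[CH2:2][N:8](C)[C@H:1](C(C)=O)[CH2:9]1`

`CC(=O)/[CH:1]=[N+:8](\C)[CH2-:2].C[CH:3]=[CH2:9]>>CC(=O)[C@H:1]1[N:8](C)[CH2:2][C@H:3](C)[CH2:9]1`

Each of the two reactions drawn here, read from left to right, is a 1,3-dipolar cycloaddition of an azomethine ylide to an alkene.

Both the methylseleno member and the methyl member start from one and the same azomethine ylide. Its reacting chain runs C1, N8, C2. C1 carries one hydrogen and an acetyl group and is double-bonded to N8; N8 carries a methyl group and the formal plus charge; C2 is a methylene end with the formal minus charge. The partner is a terminal alkene with its double bond between C3 and C9: C9 is a bare methylene end, and C3 carries one hydrogen and the group that varies. That partner is methyl vinyl selenide in the methylseleno member and propene in the methyl member. In both reactions two new bonds form, C1-C9 and C2-C3, and no bond breaks; C9-C3 and C1-N8 each drop to a single bond. The one group that is changed stands on C3, an atom that takes on a new bond: a methylseleno group, attached through selenium, in the one member and a methyl group in the other. Each product is a pyrrolidine, a five-membered ring of C1, N8, C2, C3 and C9, with a methyl group on N8, the acetyl group on C1 and the varied group on C3.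

Every barrier below is an electronic energy in the gas phase; no structure is optimised anew for either level: the geometries are those of B3LYP-D3(BJ)/def2-SVP; a barrier means, for both members, the height above the separated molecules; gaps of 1.0 kcal/mol or less are left uncalled.

At M06-2X/def2-TZVP the barrier is 3.9 kcal/mol for the methylseleno member and 5.3 kcal/mol for the methyl member; between the two lies a gap of 1.4 kcal/mol, the methylseleno member being the lower.

At ωB97M-V/def2-TZVP one finds a barrier of 3.0 kcal/mol for the methylseleno member and of 5.0 kcal/mol for the methyl member: the two lie 2.0 kcal/mol apart, and the methylseleno member has the lower barrier.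

With the change of level the methylseleno member's barrier moves by -0.9 kcal/mol and the methyl member's by -0.3 kcal/mol; the gap between the two, counted as the methyl member's barrier less the methylseleno member's, changes from +1.4 kcal/mol to +2.0 kcal/mol, by 0.6 kcal/mol.

Taking the counted pairs of the class together, 93 pairs of 110 reactions, 0.2 kcal/mol is the median size of a barrier's move and 0.2 kcal/mol that of a gap's; eight of ten gaps move by 0.4 kcal/mol or less; 60 of the pairs have a gap that is called at M06-2X/def2-TZVP: at ωB97M-V/def2-TZVP the order is kept in 56 of these, turned round in none and too close to call in 4; this pair is among those counted.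

With a further pair of the class in view, carry the gap over from M06-2X/def2-TZVP to ωB97M-V/def2-TZVP unchanged and allow 0.4 kcal/mol, which covers eight cases of ten; a single barrier moves no further here than a gap: 0.2 kcal/mol in the median against 0.2 kcal/mol; these numbers leave aside how near either level comes to the truth.

For this pair the gap's move is 0.6 kcal/mol: beyond the 0.4 kcal/mol of eight in ten; the methylseleno member has the lower barrier at M06-2X/def2-TZVP and at ωB97M-V/def2-TZVP alike: the order holds.

How often such an estimate holds was counted on some computed cases of the class; for further cases it may hold less often.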